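Around the reacting atoms of `COC(=O)C[N+:4]([CH-:1][C:2](C)=[CH2:8])=[CH2:3]>>COC(=O)C[N:4]1[CH:1]=[C:2](C)[CH2:8][CH2:3]1`, the drawing shows a methyl group on C2 and, on N4, a methylene that carries the ester group. As drawn, from left to right, this step is a 1,5-electrocyclisation of a C-vinyl azomethine ylide. The reactant is an open chain of five heavy atoms, C3, N4, C1, C2 and C8, with a double bond at each end. N4 bears the formal positive charge, and C1, which holds one hydrogen, bears the formal negative charge. C3 and C8 are methylene ends, each with two hydrogens. Joining those two ends, C3-C8 forms and closes a five-membered ring with N4 as its one nitrogen. N4-C3 drops to a single bond and C2-C8 drops to a single bond, while C1-C2 rises to a double bond. The product carries no formal charge, and its double bond, C1-C2, stands directly on N4. Nothing was optimised in a solvent model: the gas-phase geometries are kept, and the energy in such a model is computed on them as they are; all barriers rest on electronic energies from B3LYP-D3(BJ)/def2-SVP; barriers are heights above the reactant at its lowest located minimum. For this step the calculation gives a barrier of 10.6 kcal/mol in a conductor-like polarizable continuum model of acetonitrile and of 10.3 kcal/mol in the SMD (solvation model based on density) continuum model of acetonitrile, a shift of -0.3 kcal/mol with the change of model. Across the 169 steps counted in this class, the median of the shifts is -0.5 kcal/mol, and -0.6 kcal/mol to -0.3 kcal/mol is the span of eight in ten; this step belongs to those counted and lies at the upper edge of that span. For a further step that belongs to this class, to get the barrier in the SMD model of acetonitrile, take 0.5 kcal/mol off the one in the conductor-like model of acetonitrile, plus or minus 0.2 kcal/mol, the farthest that the span runs from its median; that margin is on the change of model alone. This step's barrier by the rule is 10.6 kcal/mol less 0.5 kcal/mol, which is 10.1 kcal/mol; computed in the SMD model of acetonitrile, the barrier is 10.3 kcal/mol, a distance of 0.2 kcal/mol, inside the margin; without the 0.5 kcal/mol of the rule the gap is 0.3 kcal/mol.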